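`C=C/[CH:5]=[CH:4]\[CH:1]=[CH:2]/[CH2:9]c1ccco1>>C=C[CH2:5]/[CH:4]=[CH:1]\[CH:2]=[CH:9]\c1ccco1`

`C=C/[CH:5]=[CH:4]\[CH:1]=[CH:2]/[CH2:9]C1CCC1>>C=C[CH2:5]/[CH:4]=[CH:1]\[CH:2]=[CH:9]\C1CCC1`

The two reactions drawn here belong to one class: read from left to right, each is a [1,5]-sigmatropic hydrogen shift.

Both reactions share one carbon chain: a terminal vinyl group sits on C5, C5 is double-bonded to C4, C4 is joined by a single bond to C1, C1 is double-bonded to C2, and C2 is joined by a single bond to the methylene carbon C9, which carries H9. Each reactant is an open-chain triene with three conjugated carbon-carbon double bonds. In both the 2-furyl member and the cyclobutyl member, H9-C9 breaks and H9-C5 forms in the same step. Along the chain, C1-C4 rises to a double bond and C9-C2 rises to a double bond, while C2-C1 drops to a single bond and C4-C5 drops to a single bond. The one group that is changed stands on C9, the reacting atom that gives up H9: in the 2-furyl member it is a five-membered ring with one oxygen, bound through the ring carbon next to that oxygen; in the cyclobutyl member it is a saturated four-membered carbon ring. Each product has a conjugated diene from C4 to C9, with the group on its end carbon C9, and C5 is now a methylene carbon carrying the former H9 and the untouched vinyl group.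

The numbers compared are barriers at B3LYP-D3(BJ)/def2-SVP in the gas phase; both members' barriers are counted from the reactant at its lowest located minimum; no lower barrier is named where the two lie within 1.0 kcal/mol; one set of geometries, from B3LYP-D3(BJ)/def2-SVP, serves both kinds of energy, and the harmonic frequencies come from there too; the zero-point-corrected energy is the electronic energy plus the zero-point energy of the harmonic vibrations.

In electronic energy one finds a barrier of 35.2 kcal/mol for the 2-furyl member and of 39.7 kcal/mol for the cyclobutyl member; between the two lies a gap of 4.5 kcal/mol, the 2-furyl member being the lower.

In the zero-point-corrected energy, the 2-furyl member has a barrier of 31.8 kcal/mol and the cyclobutyl member one of 36.2 kcal/mol; between the two lies a gap of 4.4 kcal/mol, the 2-furyl member being the lower.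

With the change of the kind of energy the 2-furyl member's barrier moves by -3.4 kcal/mol and the cyclobutyl member's by -3.5 kcal/mol; taken as the cyclobutyl member's barrier less the 2-furyl member's, the gap is +4.5 kcal/mol in electronic energy and +4.4 kcal/mol in the zero-point-corrected energy, a move of 0.1 kcal/mol.

Across 243 counted pairs of 139 reactions in this class, the same change of the kind of energy moves a barrier by 3.2 kcal/mol in the median and a pair's gap by 0.1 kcal/mol, sizes without sign; eight of ten gaps move by 0.2 kcal/mol or less; of the 113 pairs with a called gap in electronic energy the order is the same in the zero-point-corrected energy for 110, the other way round for none and too close to call for 3; this pair is one of those counted.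

Should a further pair of this class come up, carry the gap over from electronic energy to the zero-point-corrected energy unchanged and allow 0.2 kcal/mol, which covers eight cases of ten; a single barrier is another matter: its median move, 3.2 kcal/mol, is at least twice the gap's, 0.1 kcal/mol; these numbers are on the change of the kind of energy alone, not on how true the harmonic treatment is.

This pair's own move of the gap, 0.1 kcal/mol, lies within the 0.2 kcal/mol that covers eight cases of ten; the order of the two holds, with the 2-furyl member the lower in electronic energy as in the zero-point-corrected energy.

How often such an estimate holds was counted on some computed cases of the class; for further cases it may hold less often.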